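Which bonds change in the step `[N-:9]=[N+:8]=[O:2].CC(C)(C)O[CH:4]=[C:5](C)C>>CC(C)(C)O[C@@H:4]1[O:2][N:8]=[N:9][C:5]1(C)C`, what does its transition state look like, and how high is the barrier?

The tert-butoxy group sits on C4 through its oxygen, and C4 also carries one hydrogen, while C5 carries two methyl groups. In the other molecule O2 and N9 are the two ends of a three-atom chain, with N8 in the middle. Partner A is `[N-:9]=[N+:8]=[O:2]`, which bears O2, N8 and N9, and partner B is `C[C:5](C)=[CH:4]OC(C)(C)C`, which bears C4 and C5. The step drawn here, read from left to right, is a 1,3-dipolar cycloaddition of nitrous oxide to an alkene.

Two bonds form, O2-C4 and N9-C5, and they close a five-membered ring of C4, O2, N8, N9 and C5. C4-C5 drops to a single bond, and O2-N8 drops to a single bond.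

From the structures one would expect the tert-butoxy group to push electron density onto C5, which should make C5 the nucleophilic end of the alkene. The forecaster reasoned that partner A would react through its empty orbital, largest at N9. It reasoned that this pairing of N9 with C5 would carry N9-C5 ahead of O2-C4. Positive charge on C4 should be stabilised by the adjacent ether oxygen, which would make the lag of O2-C4 tolerable. The forecaster expected a clearly uneven geometry, with O2-C4 stretched well beyond N9-C5. The forecaster judged partner A to be a reluctant partner that would have to distort considerably. Its oxygen end was thought by the forecaster to be a poor bond former. The electron-rich enol ether should ease the climb, while the two methyl groups on C5 should resist the approach of N9.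

Now the saddle point. The calculation finds a single imaginary frequency of 386i cm-1, and the path has a single stage. Its geometry has O2-C4 at 2.26 Å and N9-C5 at 2.01 Å at the transition state. For the oxygen side, the forecast of 2.45 Å for O2-C4 proved 0.19 Å too long. The forecast of 2.05 Å for N9-C5 proved 0.04 Å too long, which counts as a hit. In the product ring the optimised structure has O2-C4 measuring 1.43 Å at the product end of the path and N9-C5 measuring 1.49 Å.

Next come the bond orders. The bond orders are of Wiberg's kind, in the IAO basis and the charges are IAO charges, at B3LYP-D3(BJ)/def2-SVP. The bond order of O2-C4 at the transition state, 0.23, is smaller than that of N9-C5, 0.42. The two bonds that end up single stand at C4-C5 with a bond order of 1.38 at the transition state and O2-N8 with a bond order of 1.37. O2-C4 has made 25% of its change in bond order, and N9-C5 has made 45% of its change in bond order. Along the path O2-C4 lags behind N9-C5. The blind forecast that N9-C5 would be further along than O2-C4 at the transition state holds: N9-C5 is further along than O2-C4 at the transition state. The two forming bonds have made 35% of their change in bond order on average at the transition state, and this is an early transition state.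

Which partner gives electrons at this point? Partner B has given up 0.28 e of charge at the transition state. The frontier orbitals point the same way: the gap from the HOMO of partner B to the LUMO of partner A at B3LYP-D3(BJ)/def2-SVP, 5.1 eV, is smaller than the gap from the HOMO of partner A to the LUMO of partner B at B3LYP-D3(BJ)/def2-SVP, 10.4 eV.

How high is the barrier? The setting, unless another is named: electronic energy, ωB97M-V/def2-TZVP//B3LYP-D3(BJ)/def2-SVP, the gas phase, with a barrier measured from the complex of the two partners. On that footing the calculation gives a 30.4 kcal/mol barrier in electronic energy above the complex of the two partners at ωB97M-V/def2-TZVP//B3LYP-D3(BJ)/def2-SVP in the gas phase. The blind forecast of 24.0 kcal/mol for the barrier in electronic energy above the complex of the two partners at ωB97M-V/def2-TZVP//B3LYP-D3(BJ)/def2-SVP in the gas phase proved 6.4 kcal/mol too low. Beyond the saddle point the step ends with a -14.1 kcal/mol reaction energy in electronic energy between the minima at the two ends of the path at ωB97M-V/def2-TZVP//B3LYP-D3(BJ)/def2-SVP in the gas phase.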